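In the step `CC(=O)[C:5]#[N+:7][S-:2].FC(F)(F)/[N:6]=[CH:8]/c1ccccc1>>CC(=O)[C:5]1=[N:7][S:2][N:6](C(F)(F)F)[C@@H:8]1c1ccccc1`, an acetyl group sits on C5 and a trifluoromethyl group on N6, while C8 carries a phenyl group and one hydrogen. As drawn, from left to right, this step is a 1,3-dipolar cycloaddition of a nitrile sulfide to an imine. This way round is one of two ways in which these two partners could add; calculation alone does not settle which way such partners take in an experiment.

In the left-hand partner, C5 is triple-bonded to N7; N7 bears a formal positive charge and is bonded to S2, which bears a formal negative charge. In the right-hand partner, N6 is double-bonded to C8, and neither atom bears a formal charge. The right-hand side of the step is one neutral molecule. Two bonds are new there: C5-C8 joins the two carbon atoms of the partners, and S2-N6 joins the sulfur atom of the left-hand partner to the nitrogen atom of the right-hand one. These two bonds close a five-membered ring made of C5, N7 and S2 from one partner and N6 and C8 from the other. No drawn bond is gone outright. C5-N7, triple on the left, drops to a double bond, and C8-N6 drops to a single bond. The formal charges on N7 and S2 are absent from the product, where S2 has two neighbours, N7 and N6. C5 keeps its acetyl group and now has C8 as a neighbour. C8 now has four different neighbours: the hydrogen, the phenyl group, N6 and C5. It is a stereocentre, and the product is drawn as one of two mirror-image forms.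

A reaction energy is the difference between the separate, relaxed molecules of the two sides; the comparison is of electronic energies in the gas phase; both levels are run on one set of geometries, from B3LYP-D3(BJ)/def2-SVP. From M06-2X/def2-TZVP to ωB97M-V/def2-TZVP this step's reaction energy goes from -33.6 kcal/mol to -39.3 kcal/mol; the shift is -5.7 kcal/mol. For this class (71 counted steps), the shift has its median at -4.5 kcal/mol; -5.2 kcal/mol to -3.7 kcal/mol holds eight of ten; this step is not among those counted; it lies under that span. With a further step of this class in hand, the class's rule gives that step's reaction energy at ωB97M-V/def2-TZVP as the one at M06-2X/def2-TZVP less 4.5 kcal/mol; 0.8 kcal/mol is the margin, that span's farthest reach from its median; the margin is on the shift between the two levels alone, not on how accurate either level is. On this step: -33.6 kcal/mol less 4.5 kcal/mol gives -38.1 kcal/mol, against -39.3 kcal/mol at ωB97M-V/def2-TZVP, a gap of 1.2 kcal/mol, outside the margin; without the median shift the two values lie 5.7 kcal/mol apart.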